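Look at the groups on the reacting atoms in the step as drawn: `C[N+:6](C)([CH2:4][CH3:1])[CH-:3][c:5]1ccccn1>>[CH2:1]=[CH2:4].C[N:6](C)[CH2:3][c:5]1ccccn1`. What does N6 carry? Two methyl groups, an ethyl group bound through C4, and C3, and the drawing gives N6 a formal plus charge. And C3? It bears one hydrogen and a formal minus charge, and it stands on C5, a carbon of the pyridine ring next to the ring nitrogen. At the other end of the ethyl group sits C1, a methyl carbon that holds H1. The step drawn here, read from left to right, is an alpha',beta elimination of a free ammonium ylide over five centres, the ylide carbon taking the beta hydrogen, giving an alkene and a tertiary amine. Which bonds change, then? H1-C1 breaks and the new bond H1-C3 forms. C4-N6 breaks as well, and C1-C4 rises to a double bond. You now have two molecules: `[CH2:1]=[CH2:4]`, the ethene built from C1 and C4, and `C[N:6](C)[CH2:3][c:5]1ccccn1`, in which N6 is neutral and bears three carbons, and C3 bears two hydrogens between N6 and the ring. Electronic energies in the gas phase, barriers from the reactant at its lowest located minimum; both levels on geometries from B3LYP-D3(BJ)/def2-SVP. 17.4 kcal/mol at B3LYP-D3(BJ)/def2-SVP, 25.9 kcal/mol at ωB97M-V/def2-TZVP: this step's barrier moves by +8.5 kcal/mol between the two. In its class the 35 steps computed alike have a median move of +9.1 kcal/mol; eight of ten of those steps lie between +6.4 kcal/mol and +10.0 kcal/mol: this step lies inside that span. The ωB97M-V/def2-TZVP barrier of a next step computed alike is estimated from its B3LYP-D3(BJ)/def2-SVP barrier by adding the class's median, and 2.7 kcal/mol is the allowance: in eight of ten cases or more a counted step stayed within the allowance. With no median added, this step's two barriers, 17.4 kcal/mol and 25.9 kcal/mol, are 8.5 kcal/mol apart; the class's median added gives a sum of 26.5 kcal/mol, 0.6 kcal/mol away: within the allowance. This step is itself among the 35 steps counted.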